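`C[N:4](N)[NH:5][O:9][CH2:3]C`

Four atoms, C3, N4, N5 and O9, form the ring at the saddle point of this step, and every bond that changes lies in that ring. The reaction as drawn is `C[N:4](N)[NH:5][O:9][CH2:3]C>>C[N:4](N)[CH2:3]C.[O:9]=[NH:5]`.

Start at the ethyl end of `C[CH2:3][O:9][NH:5][N:4](C)N`. C3 carries a methyl group and is bonded to O9. O9 is bonded to N5, which carries one hydrogen. N5 is bonded to N4, which carries a methyl group and an amino group. Comparing the two sides of the arrow, C3-N4 forms, C3-O9 breaks and N4-N5 breaks. N5-O9 rises to a double bond. That makes one new bond and two broken ones in the same step. The ethyl group ends up on N4 in `CCN(C)N`, and N5 and O9 leave as the small molecule `N=O`.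

Before I quote a barrier for this step, I want to know the level behind it. The saddle point and the minima on both sides were optimised at B3LYP-D3(BJ)/def2-SVP. Two further levels, M06-2X/def2-TZVP and ωB97M-V/def2-TZVP, are single points on those same structures. How high is the barrier at each of the three levels? What does the reaction energy come to at each? And how far does each single-point barrier lie from the one at the level of the optimisation?

What follows is electronic energy at B3LYP-D3(BJ)/def2-SVP in the gas phase wherever nothing else is named, with each barrier counted from the minimum at the reactant end of the path. The calculation starts with a barrier of 69.8 kcal/mol in electronic energy above the minimum at the reactant end of the path at B3LYP-D3(BJ)/def2-SVP in the gas phase. The first single point gives a barrier of 75.3 kcal/mol in electronic energy above the minimum at the reactant end of the path at M06-2X/def2-TZVP//B3LYP-D3(BJ)/def2-SVP in the gas phase. The second one gives a barrier of 72.3 kcal/mol in electronic energy above the minimum at the reactant end of the path at ωB97M-V/def2-TZVP//B3LYP-D3(BJ)/def2-SVP in the gas phase.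

Now the two ends of the path. For the whole step, the optimisation level yields a 9.1 kcal/mol reaction energy in electronic energy between the minima at the two ends of the path at B3LYP-D3(BJ)/def2-SVP in the gas phase. The first single point yields a 13.7 kcal/mol reaction energy in electronic energy between the minima at the two ends of the path at M06-2X/def2-TZVP//B3LYP-D3(BJ)/def2-SVP in the gas phase. From the second comes an 11.9 kcal/mol reaction energy in electronic energy between the minima at the two ends of the path at ωB97M-V/def2-TZVP//B3LYP-D3(BJ)/def2-SVP in the gas phase.

That leaves the barrier set against the level that produced the structures. For the first single point, in electronic energy in the gas phase, the change from B3LYP-D3(BJ)/def2-SVP to M06-2X/def2-TZVP//B3LYP-D3(BJ)/def2-SVP raises the barrier, counted from the minimum at the reactant end of the path, by 5.6 kcal/mol. For the second, in electronic energy in the gas phase, the change from B3LYP-D3(BJ)/def2-SVP to ωB97M-V/def2-TZVP//B3LYP-D3(BJ)/def2-SVP raises the barrier, counted from the minimum at the reactant end of the path, by 2.5 kcal/mol.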